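I start from the drawing: `C[S@@:3]([CH2:4][CH:1]=[CH2:8])=[N:6]S(=O)(=O)c1ccoc1>>C[S:3][N:6](S(=O)(=O)c1ccoc1)[CH2:8][CH:1]=[CH2:4]`. The forecaster's first thought was that N6 would be the nucleophilic end and would attack C8. The step drawn here, read from left to right, is a [2,3] rearrangement of an allyl sulfilimine to an N-allyl sulfenamide.

I read the atoms. S3 carries a methyl group, N6 and the allyl chain through C4. N6 carries a sulfonyl group, and that group carries a furan ring. C8-N6 forms and C4-S3 breaks. C1-C4 rises to a double bond, and C8-C1 and S3-N6 drop to single bonds. S3 keeps the methyl group and stays joined to N6.

Now the reasoning from the structures alone. The forecaster reasoned, mistakenly, that a weak sulfur-nitrogen bond would be traded for a strong carbon-nitrogen bond; S3-N6 only drops to a single bond, and the bond that breaks is C4-S3. It reasoned that the step should therefore be strongly exothermic. The forecaster thought that the sulfonyl group would lower the nucleophilicity of N6 and would raise the barrier a little. It thought that the same group should also stabilise the negative character that it mistakenly took to be developing on N6, which is already the negative end of the sulfilimine and becomes less negative on bonding to C8. The forecaster guessed a barrier from that balance. The forecaster argued that a strongly exothermic step should have an early transition state. It pictured C4-S3 as stretched but not far beyond its normal length. It pictured C8-N6 as still long. It thought that the nitrogen would have only begun its approach to C8. It judged that the two partial bonds would be of comparable length. It assumed that loosening C4-S3 would carry the main energetic cost.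

I go to the calculation now, one item at a time. I need an energy, so I fix the terms: here the level is ωB97M-V/def2-TZVP//B3LYP-D3(BJ)/def2-SVP in the gas phase, energies are told in enthalpy and a barrier is measured from the reactant at its lowest located minimum, save where something else is named. The height comes first. The calculation gives a barrier of 23.5 kcal/mol in enthalpy above the reactant at its lowest located minimum at ωB97M-V/def2-TZVP//B3LYP-D3(BJ)/def2-SVP in the gas phase. The blind forecast of 22.0 kcal/mol for the barrier in enthalpy above the reactant at its lowest located minimum at ωB97M-V/def2-TZVP//B3LYP-D3(BJ)/def2-SVP in the gas phase turned out 1.5 kcal/mol too low, which counts as a hit.

Now the whole step. It carries a reaction energy of -17.2 kcal/mol in enthalpy between the reactant and the product, each at its lowest located minimum at ωB97M-V/def2-TZVP//B3LYP-D3(BJ)/def2-SVP in the gas phase.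

Next I look at the saddle point itself. It has a single imaginary frequency of 231i cm-1. C8-N6 makes up 61% of the stretching of the two forming and breaking bonds in the imaginary mode, and C4-S3 makes up 39% of the stretching of the two forming and breaking bonds in the imaginary mode.

I take the bonds one at a time. My yardstick for the new bond is C8-N6 at 1.47 Å at the product end of the path. The computed geometry has C8-N6 at 2.40 Å at the transition state. The forecast of 2.20 Å for C8-N6 turned out 0.20 Å too short.

Now the breaking bond. My yardstick here is C4-S3 at 1.88 Å at the reactant end of the path. The optimised structure has C4-S3 at 2.42 Å at the transition state. The forecast of 2.30 Å for C4-S3 turned out 0.12 Å too short, which counts as a hit.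

How far have the bonds come? Charges are IAO charges and bond orders are Wiberg bond orders in the IAO basis, at B3LYP-D3(BJ)/def2-SVP. I note a bond order of 0.25 for C8-N6 at the transition state and a bond order of 0.41 for C4-S3. Along the allyl chain stand a bond order of 1.41 for C1-C4 and a bond order of 1.57 for C8-C1. C8-N6 stands at 25% of its change in bond order. C4-S3 stands at 51% of its change in bond order.

I check sulfur next. On S3 I find a charge of 0.87 e on S3 at the reactant end of the path and then a charge of 0.58 e on S3 at the transition state.

I turn to the sequence. Along the path C4-S3 changes before C8-N6. Along the path the bonds change in one stage.

Last, the look of the saddle point. The two forming and breaking bonds have made 38% of their change in bond order on average at the transition state. The blind forecast that the transition state would be early holds: this is an early transition state.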